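Here is the reaction as drawn: `COc1ccc([C:6]#[N+:9][CH2-:3])cc1.CO[CH:5]=[CH2:1]>>COc1ccc([C:6]2=[N:9][CH2:3][C@@H:5](OC)[CH2:1]2)cc1`. As drawn, from left to right, this step is a 1,3-dipolar cycloaddition of a nitrile ylide to an alkene. Start with what you can read off the drawing at the reacting atoms. In the left-hand molecule, C6 carries a benzene ring, and that ring has a methoxy group para to C6. C6 is joined by a drawn triple bond to N9, which bears a formal positive charge. Next to N9 stands C3, a methylene end with two hydrogens and a formal negative charge. What about the other molecule? It is a small alkene, with C1 and C5 joined by a double bond. C5 carries one hydrogen and a methoxy group, bonded to C5 through its oxygen. C1 carries two hydrogens and nothing else, a methylene end as well.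

Which atoms become linked? Look at the chain of three atoms, C6, N9 and C3, and take its two ends. C6 pairs with C1, and C6-C1 forms. C3 pairs with C5, and C3-C5 forms. Two bonds form in this step, and none breaks. And the double bond of the alkene? C1-C5 drops to a single bond. Notice the pairing: the carbon with the benzene ring takes the alkene carbon with two hydrogens, and the methylene end of the ylide takes the alkene carbon with the methoxy group.

What is new in the product? It has a ring of five atoms, one nitrogen and four carbons. N9 and C3 have lost their formal charges. C6 now bears the benzene ring, C1 and a double bond to N9. C5 now bears C1, C3, its methoxy group and its hydrogen, and it is drawn as a stereocentre of one configuration.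

Both barriers count from the separated molecules, at B3LYP-D3(BJ)/def2-SVP, with geometries and harmonic frequencies of that level, as ideal gases at 298.15 K and 1 atm each; in this class two molecules meet at the saddle point. Added here are the changes in zero-point energy and thermal enthalpy and the entropy term, which is minus the temperature times the change in entropy. In electronic energy 8.2 kcal/mol, in free energy 20.6 kcal/mol: this reaction's correction comes to +12.4 kcal/mol. Two molecules become one unit at the saddle point, so free motion turns into vibration: the entropy term alone comes to +12.0 kcal/mol. 104 reactions of the class are counted: their median correction is +13.2 kcal/mol, and four of five run from +12.6 kcal/mol to +13.8 kcal/mol; here it lies under that range. Adding 13.2 kcal/mol to the electronic barrier of each of these reactions gave the one in free energy to within 0.6 kcal/mol in at least four cases in five: the margin to keep. This reaction's own sum, 21.4 kcal/mol, misses the computed 20.6 kcal/mol by 0.8 kcal/mol: outside the margin.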